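`c1ccc([C:2]#[N+:3][S-:8])cc1.c1cncc(C[C:6]#[CH:4])c1>>c1ccc(-[c:2]2[n:3][s:8][cH:4][c:6]2Cc2cccnc2)cc1`

`c1ccc([C:2]#[N+:3][S-:8])cc1.FC(F)(F)C[C:6]#[CH:4]>>FC(F)(F)C[c:6]1[c:2](-c2ccccc2)[n:3][s:8][cH:4]1`

The pair shown is made of two reactions of a single class: each time, from left to right as drawn, a 1,3-dipolar cycloaddition of a nitrile sulfide to an alkyne.

One swap, nothing else: the 3-pyridyl member carries a 3-pyridyl group where the trifluoromethyl member carries a trifluoromethyl group. Left-hand side, both cases: two separate molecules. One is the same nitrile sulfide, a phenyl group on C2 of the chain of C2, N3 and S8, with a formal plus on N3 and a formal minus on S8. The other is a terminal alkyne, with a hydrogen on C4 and a methylene on C6. Right-hand side, both cases: one molecule. Its new ring has five atoms: three carbons, one nitrogen, one sulfur. Note for both reactions at once: two bonds form, C2-C6 and S8-C4, and these close the ring, which runs C2, N3, S8, C4, C6 and back to C2. No pair of bonded atoms on the left-hand side comes apart. C2-N3 and C6-C4 are drawn as triple bonds on the left-hand side and as ring bonds on the right-hand side, and the formal charges are gone. Where the swapped group sits: on the methylene, on both sides. That methylene is bonded to C6, which puts the group one carbon away from C6, an atom whose bonds change. On the right-hand side, C6 is the ring atom between C2 and C4.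

Two reaction energies within 1.0 kcal/mol of each other are too close to call; otherwise the more negative one is named as the lower; the structures of reactants and products were optimised once, at B3LYP-D3(BJ)/def2-SVP, and both levels use them; only the level changes; the reaction energies stay electronic and in the gas phase; either member's reaction energy is a difference between the separate, relaxed molecules of the two sides: right-hand side less left-hand side. The 3-pyridyl member has a reaction energy of -79.1 kcal/mol at B3LYP-D3(BJ)/def2-SVP, the trifluoromethyl member one of -80.6 kcal/mol; the two differ by 1.5 kcal/mol, with the trifluoromethyl member the lower. At ωB97M-V/def2-TZVP the reaction energy of the 3-pyridyl member is -85.6 kcal/mol and that of the trifluoromethyl member -86.6 kcal/mol: too close to call, the difference being 1.0 kcal/mol. Subtracting the 3-pyridyl member's reaction energy from the trifluoromethyl member's gives the energy of a formal exchange: the trifluoromethyl member's reaction forwards, the 3-pyridyl member's backwards. As the level changes, the 3-pyridyl member's reaction energy shifts by -6.5 kcal/mol, the trifluoromethyl member's by -6.0 kcal/mol; the difference was -1.5 kcal/mol and becomes -1.0 kcal/mol: a change of 0.5 kcal/mol. For this class the count runs over 434 pairs, which draw on 325 reactions: 0.5 kcal/mol is the median size of a difference's change, 6.5 kcal/mol that of a reaction energy's shift; in eight pairs out of ten the change is 1.1 kcal/mol or less; a lower member can be named at B3LYP-D3(BJ)/def2-SVP in 229 pairs: at ωB97M-V/def2-TZVP the same member is lower in 199, the other in 6, and the call is too close in 24; the pairs counted for the class include this pair. If a pair is a new one of this class, estimate the difference at ωB97M-V/def2-TZVP by the one at B3LYP-D3(BJ)/def2-SVP; eight times out of ten the two lie within 1.1 kcal/mol; the ranking is kept in 199 of 229 ranked pairs; for a single reaction energy the median shift is 6.5 kcal/mol: at least twice a difference's 0.5 kcal/mol; the 1.1 kcal/mol reflects how the differences scatter, not how accurate either level is. This pair: a change of 0.5 kcal/mol in the difference, within the 1.1 kcal/mol that covers eight pairs in ten; the trifluoromethyl member lies lower at B3LYP-D3(BJ)/def2-SVP, while at ωB97M-V/def2-TZVP no lower member can be named.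

How often such an estimate holds was counted on some computed cases of the class; for further cases it may hold less often.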